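Exam question: for the step `COc1ccc([C:6]#[CH:8])cc1.C1CO[BH:2]O1>>COc1ccc([C:6](=[CH2:8])[B:2]2OCCO2)cc1`, which bonds change, what does its barrier come to in two kinds of calculation, and what is to be allowed for on a next step of its class?

Two bonds have to be made, C6-B2 and C8-H2, and one has to be broken, B2-H2. As drawn, from left to right, this step is a hydroboration of an alkyne by a free monomeric borane, boron and hydrogen adding to one side over four centres. The four centres are C6, C8, B2 and H2. The alkyne is a terminal one, with C6 and C8 joined by a triple bond. C6 carries a benzene ring, and C8 carries a single hydrogen. The benzene ring bears a methoxy group para to the alkyne. The borane is a five-membered ring made up of B2, two oxygen atoms and two methylene carbons. B2 has three neighbours as drawn: the two ring oxygen atoms and H2. The boron atom goes to C6, the carbon that bears the benzene ring, and H2 goes to C8, the terminal carbon. In the product, C6 bears the benzene ring and B2 and is doubly bonded to C8. C8 is a terminal methylene carbon, bearing the former H2 and the hydrogen it had in the alkyne, and B2 has C6 as its neighbour in place of H2.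

On geometries from B3LYP-D3(BJ)/def2-SVP throughout: electronic energies in the gas phase, with barriers from the separated molecules. -6.7 kcal/mol: by so much this step's barrier moves from B3LYP/def2-SVP, 36.9 kcal/mol, to B3LYP-D3(BJ)/def2-SVP, 30.2 kcal/mol. Computed alike, 126 steps of its class show a median move of -6.3 kcal/mol; eight of ten moves range from -8.4 kcal/mol to -5.3 kcal/mol: this step lies inside that span. For a next step computed alike expect the barrier at B3LYP-D3(BJ)/def2-SVP within 2.1 kcal/mol of its barrier at B3LYP/def2-SVP plus the class's median: it held in eight of ten or more of these steps. With nothing added this step's barriers at B3LYP/def2-SVP and at B3LYP-D3(BJ)/def2-SVP lie 6.7 kcal/mol apart; the sum with the median, 30.6 kcal/mol, is 0.4 kcal/mol off, within the allowance. This step belongs to the 126 steps counted.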